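The question: in the step `N[C:6](O)([N:9]=[C:7]=O)[CH2:8][OH:3]>>N[C:6]1(O)[C:7](=O)[NH:9]1.[O:3]=[CH2:8]`, which bonds change between which atoms, and what barrier do two calculations on one set of geometries give?

The reactant of the step, `N[C:6](O)([CH2:8][OH:3])[N:9]=[C:7]=O`, is one neutral molecule built around the carbon C6, which bears four groups: an amino group, a hydroxyl group, the nitrogen N9 of an isocyanate group, and the methylene carbon C8. N9 is double-bonded to C7, and C7 is double-bonded to its own oxygen, so C7 stands two bonds from C6, by way of N9. C8 carries the hydroxyl oxygen O3, and O3 carries the hydrogen H3. What is called its class here: steps of two public data sets, computed anew, whose bonds form, break and change in order between the same elements and in the same pattern as this one's.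

Two bonds form in this step and two break. C6-C8 breaks, which separates C8 and O3 from the rest of the reactant. O3-H3 breaks, and N9-H3 forms, so the hydrogen H3 passes from oxygen to nitrogen. C6-C7 forms, a new bond joining C6 directly to the isocyanate carbon. C8-O3 rises to a double bond, and N9-C7 drops to a single bond. At the saddle point the reacting atoms form a ring of six atoms, running from C6 through C8, O3, H3, N9 and C7 and back to C6.

The new molecule `N[C:6]1(O)[NH:9][C:7]1=O` contains a three-membered ring of C6, C7 and N9. In that ring C6 keeps its amino and hydroxyl groups, C7 is a carbonyl carbon, and N9 bears the former H3. The second product, `[CH2:8]=[O:3]`, is formaldehyde, made up of C8 with its two hydrogens and O3.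

On geometries from B3LYP-D3(BJ)/def2-SVP throughout: electronic energies in the gas phase, with barriers from the minimum at the reactant end of the path. From B3LYP/def2-SVP to B3LYP-D3(BJ)/def2-SVP this step's barrier goes from 90.0 kcal/mol to 89.8 kcal/mol: by -0.2 kcal/mol. The class's own record, 31 steps computed alike: a median move of -0.7 kcal/mol, eight of ten from -1.4 kcal/mol to +0.1 kcal/mol: this step lies inside that span. The barrier at B3LYP/def2-SVP with the class's median added came within 0.8 kcal/mol of the barrier at B3LYP-D3(BJ)/def2-SVP in eight of ten or more of these steps: allow for as much on a next step of the class. On this step itself 90.0 kcal/mol with the median added gives 89.3 kcal/mol, 0.5 kcal/mol from the 89.8 kcal/mol at B3LYP-D3(BJ)/def2-SVP: within that allowance; with nothing added the two barriers lie 0.2 kcal/mol apart; this step is one of the 31 steps counted. With the geometries unchanged, a better level, ωB97M-V/def2-TZVP, gives this step a barrier of 97.4 kcal/mol.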